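Question: for the step `C=[C:4]([C:6](C)=O)/[C:3](C)=[CH:1]\N>>C=[C:4]=[C:3](C)[C@@H:1](N)[C:6](C)=O`, how high is the barrier, and how does the number differ from one level of theory to another when the geometries are kept?

Answer. Begin with the groups around the reacting atoms in `C=[C:4]([C:6](C)=O)/[C:3](C)=[CH:1]\N`. C4 carries a terminal methylene group by a double bond, the acetyl group through its carbonyl carbon C6, and a single bond to C3. C3 bears a methyl group and is doubly bonded to C1. C1 holds one hydrogen and the amino group. In the product `C=[C:4]=[C:3](C)[C@@H:1](N)[C:6](C)=O` the acetyl group stands on C1, which is now a stereocentre with four different neighbours, and C4 is the middle carbon of an allene.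

Reading the two drawings against each other gives the changes. C6-C1 forms. C6-C4 breaks. C4-C3 rises to a double bond. C3-C1 drops to a single bond. The acetyl carbon therefore passes from one end of the C4, C3, C1 chain to the other, and at the saddle point the reacting atoms C6, C4, C3 and C1 form a ring of four atoms.

What does this migration cost, and what does the product end of the path lie at? A convention is needed before any energy: barriers are counted from the minimum at the reactant end of the path; unless something else is named they are given in electronic energy, in the gas phase, at B3LYP-D3(BJ)/def2-SVP. The saddle point and the minima on both sides were optimised at that level, and the remaining levels are single points on those structures.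

For the geometry's own level the calculation finds a 74.4 kcal/mol barrier in electronic energy above the minimum at the reactant end of the path at B3LYP-D3(BJ)/def2-SVP in the gas phase. The same path has a reaction energy of 19.3 kcal/mol in electronic energy between the minima at the two ends of the path at B3LYP-D3(BJ)/def2-SVP in the gas phase.

What comes out with the two triple-zeta levels? The first of them yields a 76.6 kcal/mol barrier in electronic energy above the minimum at the reactant end of the path at M06-2X/def2-TZVP//B3LYP-D3(BJ)/def2-SVP in the gas phase, along with a reaction energy of 16.4 kcal/mol in electronic energy between the minima at the two ends of the path at M06-2X/def2-TZVP//B3LYP-D3(BJ)/def2-SVP in the gas phase. As for the shift, going from B3LYP-D3(BJ)/def2-SVP to M06-2X/def2-TZVP//B3LYP-D3(BJ)/def2-SVP, in electronic energy in the gas phase, raises the barrier, counted from the minimum at the reactant end of the path, by 2.2 kcal/mol.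

The second yields a 78.3 kcal/mol barrier in electronic energy above the minimum at the reactant end of the path at ωB97M-V/def2-TZVP//B3LYP-D3(BJ)/def2-SVP in the gas phase, along with a reaction energy of 16.3 kcal/mol in electronic energy between the minima at the two ends of the path at ωB97M-V/def2-TZVP//B3LYP-D3(BJ)/def2-SVP in the gas phase. Here going from B3LYP-D3(BJ)/def2-SVP to ωB97M-V/def2-TZVP//B3LYP-D3(BJ)/def2-SVP, in electronic energy in the gas phase, raises the barrier, counted from the minimum at the reactant end of the path, by 4.0 kcal/mol.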